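Let us put the step on the board: `O=C(C[C@@:1]1([Cl:7])[N:9]=[N:8]1)C(F)(F)F>>O=C(C[C:1][Cl:7])C(F)(F)F.[N:9]#[N:8]`. The reactant holds a three-membered ring of one carbon and two nitrogens. C1 is the ring carbon. It bears the chlorine Cl7 and a methylene group, and that methylene is attached to a ketone carbonyl, which carries a trifluoromethyl group. N8 and N9 are joined to each other by a double bond, and each of them is bonded to C1. On the right of the arrow, C1 has two neighbours, the methylene carbon and Cl7, while N9-N8 stands apart as a triple bond. The two bonds that break are C1-N9 and C1-N8.

As drawn, from left to right, this step is a loss of dinitrogen from a diazirine to a carbene.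

Now the questions we want on the board. How high is the climb to the saddle point? What do we mean by "the barrier", when one saddle point can carry several numbers? How does that number move when the structures stay as they are and the level of theory changes? And where does the step end, measured against its start?

Before we write an energy down, we fix our convention: barriers are counted from the reactant at its lowest located minimum; unless something else is named they are given in electronic energy, in the gas phase, at ωB97M-V/def2-TZVP//B3LYP-D3(BJ)/def2-SVP. On that footing, the calculation gives this saddle point a 35.8 kcal/mol barrier in electronic energy above the reactant at its lowest located minimum at ωB97M-V/def2-TZVP//B3LYP-D3(BJ)/def2-SVP in the gas phase.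

Now we turn to the level of theory, with one set of geometries throughout. Keeping the structures of the saddle point and of the minima on both sides as B3LYP-D3(BJ)/def2-SVP gave them, the barrier in electronic energy above the reactant at its lowest located minimum in the gas phase is 34.1 kcal/mol at B3LYP-D3(BJ)/def2-SVP, 33.3 kcal/mol at B3LYP/6-31G(d), 40.8 kcal/mol at M06-2X/6-31G(d) and 35.8 kcal/mol at ωB97M-V/def2-TZVP. We then measure the shifts against the level that produced those geometries. Taking them one at a time, in electronic energy in the gas phase, the change from B3LYP-D3(BJ)/def2-SVP to B3LYP/6-31G(d)//B3LYP-D3(BJ)/def2-SVP moves the barrier, counted from the reactant at its lowest located minimum, by 0.8 kcal/mol, which counts as about the same. Beside it on the board, in electronic energy in the gas phase, the change from B3LYP-D3(BJ)/def2-SVP to M06-2X/6-31G(d)//B3LYP-D3(BJ)/def2-SVP raises the barrier, counted from the reactant at its lowest located minimum, by 6.7 kcal/mol.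

Now the other end of the path. The calculation finds a reaction energy of 12.1 kcal/mol in electronic energy between the minima at the two ends of the path at B3LYP-D3(BJ)/def2-SVP in the gas phase. It also finds a reaction energy of 6.8 kcal/mol in electronic energy between the minima at the two ends of the path at ωB97M-V/def2-TZVP//B3LYP-D3(BJ)/def2-SVP in the gas phase.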